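What barrier does this step have, and what does its transition state look like: `CC[C:6]#[N+:1][CH2-:3].C[C:4](C)=[CH:5]C(F)(F)F>>CC[C:6]1=[N:1][CH2:3][C@@H:5](C(F)(F)F)[C:4]1(C)C`?

The forecaster pictured a linear dipole at first sight of these structures. As drawn, from left to right, this step is a 1,3-dipolar cycloaddition of a nitrile ylide to an alkene. Partner A is `[CH2-:3][N+:1]#[C:6]CC`, which bears N1, C3 and C6, and partner B is `C[C:4](C)=[CH:5]C(F)(F)F`, which bears C4 and C5. Let us read the drawing with care. In partner A, C6 carries an ethyl group, N1 carries the formal positive charge, and C3 is a methylene end with the formal negative charge. In partner B, C4 bears two methyl groups, and C5 bears the trifluoromethyl group and one hydrogen. The new bonds are C6-C4 and C3-C5, and N1 stays between C3 and C6. The product is `CCC1=NC[C@@H](C(F)(F)F)C1(C)C`, a five-membered ring with one nitrogen in it.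

The forecaster reasoned that the ylide would act as a strong nucleophile through a high-lying filled orbital, but was probably mistaken to centre it on C3, since in a simple nitrile ylide that orbital is usually largest on the nitrile carbon, here C6. It argued that the trifluoromethyl group would lower the empty orbital of the alkene and polarise it. Donation from the dipole into the alkene should dominate, and, on the forecaster's premise about C3, that should favour advanced formation of C3-C5. The forecaster expected C3-C5 to be the shorter forming bond at the transition state. C6-C4 was thought to lag because it would join the nitrile carbon to the gem-dimethyl carbon C4, with, on the same premise, a weaker electronic driving force. The forecaster reasoned that trading two pi bonds for two sigma bonds would make the step strongly exothermic. It concluded that the transition state should come early, with long forming bonds. The forecaster judged nitrile ylides to be very reactive dipoles. The gem-dimethyl substitution at C4 should raise the barrier, but the trifluoromethyl activation should compensate.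

Now to the calculation. How high is the climb? Here the level is ωB97M-V/def2-TZVP//B3LYP-D3(BJ)/def2-SVP in the gas phase, energies are told in electronic energy and a barrier is measured from the separated molecules, save where something else is named. One set of structures, the saddle point and the minima on both sides as optimised at B3LYP-D3(BJ)/def2-SVP, gives a barrier in electronic energy above the separated molecules in the gas phase of 3.5 kcal/mol at ωB97X-D/6-311+G(d,p), 2.1 kcal/mol at ωB97X-D/def2-SVP and 3.6 kcal/mol at ωB97M-V/def2-TZVP. The blind forecast of 9.0 kcal/mol for the barrier in electronic energy above the separated molecules at ωB97M-V/def2-TZVP//B3LYP-D3(BJ)/def2-SVP in the gas phase came out 5.4 kcal/mol too high. The whole step comes with a -78.4 kcal/mol reaction energy at ωB97M-V/def2-TZVP//B3LYP-D3(BJ)/def2-SVP in the gas phase, in electronic energy, between the separate, relaxed molecules of the two sides.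

Next, the geometry at the top of that climb. The saddle point carries a single imaginary frequency of 278i cm-1. In that mode, C6-C4 makes up 40% of the stretching of the two forming bonds in the imaginary mode, and C3-C5 makes up 60% of the stretching of the two forming bonds in the imaginary mode. The optimised structure has C6-C4 at 2.35 Å at the transition state. The forecast of 2.60 Å for C6-C4 came out 0.25 Å too long. Turning to the other forming bond, the structure has C3-C5 at 2.61 Å. The forecast of 2.20 Å for C3-C5 came out 0.41 Å too short. C6-C4 at the transition state, 2.35 Å, is shorter than C3-C5, 2.61 Å. For scale, compare C6-C4 at 1.54 Å at the product end of the path and C3-C5 at 1.55 Å.

What does reaching this geometry cost each molecule? The electronic distortion energy of partner B at B3LYP-D3(BJ)/def2-SVP in the gas phase, 6.5 kcal/mol, is smaller than that of partner A, 8.8 kcal/mol. Set against those costs is an electronic interaction energy of -15.2 kcal/mol between the two distorted partners at the transition state at B3LYP-D3(BJ)/def2-SVP in the gas phase.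

Next come the electrons. By bond order is meant the Wiberg bond order in the IAO basis, by charge the IAO charge, at B3LYP-D3(BJ)/def2-SVP. Partner A has given up 0.17 e of charge at the transition state, and partner B has taken up 0.17 e of charge at the transition state. Atom by atom, C6 shows -0.07 e on C6 at the reactant end of the path and 0.05 e on C6 at the transition state. For C4, the matching pair is 0.10 e on C4 at the reactant end of the path and 0.05 e on C4 at the transition state. For C3, the pair is -0.29 e on C3 at the reactant end of the path and -0.24 e on C3 at the transition state. And C5 has -0.24 e on C5 at the reactant end of the path and -0.28 e on C5 at the transition state.

How far have the bonds come? The calculation finds a C6-C4 bond order of 0.24 and a C3-C5 bond order of 0.19. Among the bonds already present stand a C4-C5 bond order of 1.59 and a C3-N1 bond order of 1.48. C6-C4 stands at 25% of its change in bond order, and C3-C5 stands at 20% of its change in bond order. On average the two forming bonds stand at 22% of their change in bond order, with a synchronicity of 0.88 at the transition state. Along the path the bonds change in one stage. The blind forecast that the transition state would be early holds: the transition state is early.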